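The ester on the left of `C[C:5](=[O:9])[O:4][CH2:7][CH:2]1CCCC1>>C[C:5]([OH:9])=[O:4].C1CC[C:2](=[CH2:7])C1` has an acetyl group on O4, and O4 stands on the methylene carbon C7. C7 is joined to C2, a carbon of a five-membered ring, and C2 bears one hydrogen, H2. The other two bonds at C2 lead to ring methylene groups, so C2 is the branch point of the alkyl part. On the acetyl side, C5 carries the methyl group, the doubly bonded oxygen O9 and the singly bonded O4. The two oxygens of the ester group are the only atoms in the molecule besides carbon and hydrogen.

The right-hand side holds two molecules, the acid `C[C:5](=[O:4])[OH:9]` and the alkene `[CH2:7]=[C:2]1CCCC1`. In the acid, the former H2 stands on O9, and O4 is the doubly bonded oxygen at C5. The two oxygens have thus traded roles: the one that held the alkyl part is now the carbonyl oxygen, and the former carbonyl oxygen carries the hydrogen. In the alkene, C2 and C7 are joined by a double bond that stands outside the five-membered ring. Read against each other, the two sides demand that the hydrogen pass from carbon to oxygen and that the alkyl part leave the ester oxygen, and they call for no other partner: the ester alone supplies every atom of both products. Two bonds break and one forms, while three others change their order. Taken in turn, O9, C5, O4, C7, C2 and H2 are the reacting atoms, and at the transition state they form a ring of six atoms. The methyl group on C5 and the four remaining ring carbons stand outside that ring. What remains is the height of the barrier of this one step.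

Energies are electronic, at B3LYP-D3(BJ)/def2-SVP; the barrier is counted from the minimum at the reactant end of the path; each number in a solvent rests on single points at the gas-phase geometries and is set against the gas phase; 0.5 kcal/mol or less counts as about the same. The calculation gives a barrier of 48.2 kcal/mol in the gas phase. For acetonitrile, the conductor-like model lowers the barrier by 0.1 kcal/mol; SMD raises it by 0.3 kcal/mol: both count as about the same as in the gas phase. For toluene, the conductor-like model leaves the barrier unchanged to the tenth of a kcal/mol; SMD raises it by 0.3 kcal/mol: both count as about the same as in the gas phase. In the conductor-like model the barrier comes out about the same in acetonitrile and in toluene: 0.1 kcal/mol apart. Charges are IAO charges. The named atoms are the carbonyl carbon C5 with its two oxygens O4 and O9, the methylene carbon C7, the ring carbon C2 and the hydrogen H2, and at them H2-O9 forms, H2-C2 breaks, C7-O4 breaks, C2-C7 rises to a double bond, O4-C5 rises to a double bond and C5-O9 drops to a single bond. Signs aside, the named atoms bear 0.38 e more charge at the transition state than at the reactant end of the path. Of every 100 steps computed alike whose named atoms bear over 0.10 e more charge, signs aside, at the transition state, acetonitrile in the conductor-like model lowers the barrier in 62, leaves it about the same in 21 and raises it in 17: this step is one of the 21 with about the same barrier; in SMD acetonitrile leaves this step's barrier about the same.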